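Let us put the step on the board: `[Ni:2]([Cl:1])(<-[P:5](C1CCCCC1)(C1CCCCC1)C1CCCCC1)[C@H:3]([CH2:4]c1c2c(nc(N)nc2n([C@@H]2O[C@@H]([C@H]([C@H]2O)F)CO)c1)OC)C(=O)OC>>[NiH:2]<-1(<-[P:5](C2CCCCC2)(C2CCCCC2)C2CCCCC2)(<-[CH:4](=[CH:3]1C(OC)=O)c1c2c(nc(nc2OC)N)n(c1)[C@@H]1O[C@@H]([C@H]([C@H]1O)F)CO)[Cl:1]`. We begin at the far end, on the five-membered sugar ring with its fluorine, its hydroxyl and its hydroxymethyl group. A ring nitrogen takes us into a five-membered ring fused to a six-membered ring, and that six-membered ring bears an amino and a methoxy group. The five-membered ring holds C4, C4 is bonded to C3, and C3 carries a methyl ester and is bonded to Ni2. The geometries and energies are those of a neural network potential, OrbMol v2. At the start Ni2 holds tricyclohexylphosphine and chloride, and at the start H4 and C4 are held by Ni2 in an agostic contact, which the drawing does not show. As drawn, the step is a beta-hydride elimination at nickel. As drawn, Ni2-H4 forms while C4-H4 breaks; C4 joins Ni2 as part of the bound alkene.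

The forecaster saw the drawing, the kind of step, the method and a note on the starting form, but no number. The forecaster read the start as primed, with the agostic contact already filling the open site on the metal, and placed the cost of the step mostly in stretching C4-H4 as H4 moved across. It judged that the strongly donating phosphine kept the metal electron-rich, ready to take up the hydride and back-donate into the new alkene. It saw the ester on C3 pulling two ways: it strengthened the nickel-carbon bond at the start, an enolate-like hold against elimination, yet it made the product alkene a good acceptor, conjugated with the carbonyl and with the electron-rich ring system on C4. It also reasoned that the aromatic group on C4 weakened C4-H4 somewhat. Nickel-hydride bonds struck it as only moderately strong, and nickel seemed reluctant to give up a sigma alkyl bond, which placed the product a little uphill of the agostic alkyl. From that uphill step it put the saddle fairly late, with a small barrier and H4 already tied tightly to the metal, almost in a real hydride bond.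

Now we write the geometry on the board. At the outset C4-H4 reads 1.22 Å, and Ni2-C4 is 2.11 Å at the outset. Where does H4 sit along the way? At the outset Ni2-H4 is 1.64 Å, at the top 1.45 Å, at the finish 1.45 Å; for Ni2-H4 in the transition structure the forecast stood at 1.50 Å, 0.05 Å too long. No length is given for C4-H4 in the transition state, where the method is less sure. Next we follow the other bonds around the metal. Ni2-C3 moves from 1.92 Å at the outset to 2.02 Å at the top, and C3-C4 measures 1.40 Å at the top, against 1.48 Å at the outset and 1.36 Å at the finish. At the top Ni2-P5 stands at 2.19 Å; it is 2.27 Å at the outset and 2.14 Å at the finish. Ni2-Cl1 is 2.17 Å at the outset, 2.22 Å at the top and 2.25 Å at the finish. On Ni2, C3 lies opposite P5 at the start and the former H4 opposite Cl1 at the end; forms with the ligands rearranged were left out. At the end the two groups on the bound alkene stand on opposite sides of the double bond.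

How far is the climb from this start? OrbMol v2 imitates ωB97M-V/def2-TZVPD; a small network trained at this level on like steps corrected its electronic energies. The complex was taken as a singlet throughout. Gas-phase electronic energy is meant, measured from the starting form. We land on a saddle point 2.7 kcal/mol above the start. The barrier is that of one initial conformer. The guess for the barrier, 6.5 kcal/mol, came out 3.8 kcal/mol too high. And where does the step finish? Counted from the start, the final form is 1.1 kcal/mol lower, and the forecast of 3.5 kcal/mol for the end minus the start lay 4.6 kcal/mol too high. In one direction, forward or back, the barrier is near the error of the method. Electronic energies contain no zero-point energy, and a hydrogen moves in this step. The remaining steps of the cycle were not calculated.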